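`O=[c:2]1[o:9][n:3][c:7](-[c:1]2ccc(-c3ccccc3Cl)nc2)[o:5]1`

Take the five-membered ring of the starting material and walk around it. C2 carries a carbonyl oxygen and is bonded to O9 and O5. O9 is bonded to N3, N3 to C7, and C7 to O5, which closes the ring. N3 has no group of its own: its only neighbours are O9 and C7. C7 carries the one substituent on the ring, a six-membered ring with one ring nitrogen, joined through its carbon C1. That six-membered ring has a chlorophenyl group on the carbon next to its ring nitrogen, and the chlorine stands on the phenyl carbon next to the link between the two rings.

The whole reaction as drawn is `O=[c:2]1[o:9][n:3][c:7](-[c:1]2ccc(-c3ccccc3Cl)nc2)[o:5]1>>O=[C:2]=[O:9].Clc1ccccc1-c1cc[c:1]([N:3]=[C:7]=[O:5])cn1`.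

Now read the right-hand side against the left. One product is carbon dioxide, made of C2, its carbonyl oxygen and O9. The other is an isocyanate: the six-membered ring is still there with its chlorophenyl group, but C1 now stands on N3, and N3 is bonded to C7, which is bonded to O5. So the six-membered ring has changed its partner, from C7 to N3: C1-C7 breaks and C1-N3 forms. The five-membered ring opens at two further places: N3-O9 breaks and C2-O5 breaks. That makes one bond formed and three broken in this one step. The two oxygens that lose a ring partner each gain a double bond: C7-O5 rises to a double bond, and O9-C2 rises to a double bond. For anyone handling this ring, the question is what this step costs in energy.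

Each number in a solvent rests on single points at the gas-phase geometries, in electronic energy at B3LYP-D3(BJ)/def2-SVP, and is set against the gas phase; the barrier is counted from the minimum at the reactant end of the path; up to 0.5 kcal/mol counts as about the same.

The calculation finds a barrier of 42.2 kcal/mol in the gas phase for this step.

With the conductor-like model, acetonitrile lowers the barrier by 0.2 kcal/mol; toluene lowers it by 0.1 kcal/mol: both count as about the same as in the gas phase.

With SMD, acetonitrile lowers the barrier by 0.4 kcal/mol; toluene lowers it by 0.1 kcal/mol: both count as about the same as in the gas phase.

The conductor-like model and SMD lie within 0.5 kcal/mol of each other in the barrier, for each solvent.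

The charges are IAO charges.

The labelled atoms are C1 of the six-membered ring and the atoms of the starting five-membered ring, C2, O9, N3, C7 and O5: at them C1-N3 forms, C1-C7, N3-O9 and C2-O5 break, and C7-O5 and O9-C2 rise to double bonds.

At the transition state the labelled atoms bear 0.34 e more charge, signs aside, than at the reactant end of the path.

Take 100 steps computed alike whose labelled atoms bear over 0.10 e more charge, signs aside, at the transition state: acetonitrile in the conductor-like model lowers the barrier in 62 of them, leaves it about the same in 21 and raises it in 17; this step is among the 21 with about the same barrier; in SMD acetonitrile leaves this step's barrier about the same.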